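`C1COC(/[C:8](=[CH:5]/[CH:1]=[CH2:3])[CH:4]=[CH2:7])O1`

Let us start with the bonds, atom by atom. C3-C7 forms, and it is the one new bond of this step. C3-C1 drops to a single bond, C5-C8 drops to a single bond, and C4-C7 drops to a single bond. In exchange C1-C5 rises to a double bond and C8-C4 rises to a double bond. We write the triene as `C1COC(/[C:8](=[CH:5]/[CH:1]=[CH2:3])[CH:4]=[CH2:7])O1` and the product as `C1COC([C:8]2=[CH:4][CH2:7][CH2:3][CH:1]=[CH:5]2)O1`. C3 and C7 are the two methylene ends of the chain that runs over C1, C5, C8 and C4, so joining them closes a six-membered carbocycle. In the product that ring holds two double bonds. The dioxolane ring hangs on C8 on both sides of the arrow, and none of its bonds is touched.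

Now we need an energy, and with it a convention: barriers are counted from the reactant at its lowest located minimum; unless something else is named they are given in electronic energy, in the gas phase, at B3LYP-D3(BJ)/def2-SVP. The saddle point and the minima on both sides were optimised at B3LYP-D3(BJ)/def2-SVP, and every other level is a single point on those structures.

What is open for us? How high is the barrier for closing C3-C7? By how much does that number differ when we go from the level of the geometries to each of the others? What is the share of the dispersion term?

We take the shifts to begin with, one level after another. For the dispersion term alone, at B3LYP-D3(BJ)/def2-SVP, in electronic energy, the D3(BJ) dispersion term lowers the barrier, counted from the reactant at its lowest located minimum, by 1.3 kcal/mol. Going on to the next name on the board, set against B3LYP-D3(BJ)/def2-SVP, PBE0-D3(BJ)/def2-SVP//B3LYP-D3(BJ)/def2-SVP lowers the barrier, counted from the reactant at its lowest located minimum, by 1.4 kcal/mol, both in electronic energy in the gas phase. For the remaining level, set against B3LYP-D3(BJ)/def2-SVP, ωB97M-V/def2-TZVP//B3LYP-D3(BJ)/def2-SVP raises the barrier, counted from the reactant at its lowest located minimum, by 1.9 kcal/mol, both in electronic energy in the gas phase.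

Then the barriers themselves, in that order. At the geometries' own level the ring closure has a 27.8 kcal/mol barrier in electronic energy above the reactant at its lowest located minimum at B3LYP-D3(BJ)/def2-SVP in the gas phase. With the dispersion term left out we write down a 29.1 kcal/mol barrier in electronic energy above the reactant at its lowest located minimum at B3LYP/def2-SVP//B3LYP-D3(BJ)/def2-SVP in the gas phase. Next on the board stands a 26.4 kcal/mol barrier in electronic energy above the reactant at its lowest located minimum at PBE0-D3(BJ)/def2-SVP//B3LYP-D3(BJ)/def2-SVP in the gas phase. The remaining single points yield a 29.7 kcal/mol barrier in electronic energy above the reactant at its lowest located minimum at ωB97M-V/def2-TZVP//B3LYP-D3(BJ)/def2-SVP in the gas phase.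

The reaction energies get a paragraph of their own, in that order again. Between triene and cyclohexadiene the calculation finds a -18.1 kcal/mol reaction energy in electronic energy between the separate, relaxed molecules of the two sides at B3LYP-D3(BJ)/def2-SVP in the gas phase. Beside it we put a -17.1 kcal/mol reaction energy in electronic energy between the separate, relaxed molecules of the two sides at B3LYP/def2-SVP//B3LYP-D3(BJ)/def2-SVP in the gas phase. The third entry is a -23.8 kcal/mol reaction energy in electronic energy between the separate, relaxed molecules of the two sides at PBE0-D3(BJ)/def2-SVP//B3LYP-D3(BJ)/def2-SVP in the gas phase. The row closes with a -20.9 kcal/mol reaction energy in electronic energy between the separate, relaxed molecules of the two sides at ωB97M-V/def2-TZVP//B3LYP-D3(BJ)/def2-SVP in the gas phase.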